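`[CH:5]#[N+:1][S-:2].C/[CH:6]=[N:4]/c1ccccc1>>C[C@H:6]1[S:2][N:1]=[CH:5][N:4]1c1ccccc1`

`FC(F)[C:5]#[N+:1][S-:2].C/[CH:6]=[N:4]/c1ccccc1>>C[C@@H:6]1[S:2][N:1]=[C:5](C(F)F)[N:4]1c1ccccc1`

The two reactions shown share their class: either one, taken from left to right as drawn, is a 1,3-dipolar cycloaddition of a nitrile sulfide to an imine.

One swap between the two: C5 carries a hydrogen atom in the hydrogen member and a difluoromethyl group in the difluoromethyl member. Left-hand side, for both members: two molecules. One is the nitrile sulfide, a chain of C5, N1 and S2, with C5-N1 drawn as a triple bond, a formal plus charge on N1 and a formal minus charge on S2. The other is the imine, shared by both reactions, with a double bond N4-C6, a methyl group on C6 and a phenyl group on N4. Right-hand side: one molecule with no formal charges, holding one five-membered ring. Round the ring, note to self: C6, S2, N1, C5, N4, and back to C6. In both members, C5-N4 forms and S2-C6 forms; those are the two new bonds. No connection between labelled atoms is gone outright, but two bonds change as drawn: C5-N1 is triple on the left and double on the right, and N4-C6 drops to a single bond. Now the group. On the left-hand side it sits directly on C5, the nitrile carbon, an atom whose bonds change. On the right-hand side it is still on C5, now the ring carbon between N1 and N4, double-bonded to N1 and joined to N4 by the new bond.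

The same structures, optimised at B3LYP-D3(BJ)/def2-SVP, are used for both kinds of energy, and the harmonic frequencies come from that level; which member has the lower, that is the more negative, reaction energy is said only for differences above 1.0 kcal/mol; for both members the reaction energy is taken between the separate, relaxed molecules of the two sides, right-hand side less left-hand side; the level B3LYP-D3(BJ)/def2-SVP and the gas phase are common to the four reaction energies; free energy is meant at 298.15 K, with each molecule as an ideal gas at 1 atm; where two molecules become one, the free motion of two is traded for vibration in one, and the entropy so lost puts the reaction energy in free energy above the electronic one. In electronic energy the hydrogen member shows a reaction energy of -44.6 kcal/mol, the difluoromethyl member one of -47.7 kcal/mol: the difluoromethyl member is lower in reaction energy by 3.1 kcal/mol. Taken in free energy, the reaction energy is -27.8 kcal/mol in the hydrogen member's case and -30.0 kcal/mol in the difluoromethyl member's, so that the difluoromethyl member lies 2.2 kcal/mol lower. The difference, the difluoromethyl member's reaction energy less the hydrogen member's, is itself a reaction energy: that of a formal exchange, the difluoromethyl member's reaction run forwards and the hydrogen member's run backwards. As the kind of energy changes, the hydrogen member's reaction energy shifts by +16.8 kcal/mol, the difluoromethyl member's by +17.7 kcal/mol; that takes the difference from -3.1 kcal/mol to -2.2 kcal/mol: a change of 0.9 kcal/mol. For this class the count runs over 71 pairs, which draw on 58 reactions: this change of the kind of energy shifts a reaction energy by 17.4 kcal/mol and the difference within a pair by 0.6 kcal/mol, median sizes; in eight pairs out of ten the difference changes by at most 1.9 kcal/mol; 54 pairs can be ranked in electronic energy, and in free energy the ranking is unchanged in 49, reversed in none and lost, as too close, in 5; this pair was itself counted for the class. If a pair is a new one of this class, take the difference in free energy to be its value in electronic energy: within 1.9 kcal/mol of that value eight times out of ten; in 49 of the 54 ranked pairs the lower member stays the same; a difference changes by 0.6 kcal/mol in the median, a reaction energy on its own shifts by 17.4 kcal/mol: at least twice as much; whether the harmonic treatment is right in itself, these counts do not say. Carried over unchanged, this pair's difference would be off by 0.9 kcal/mol, within the 1.9 kcal/mol allowed; the ranking is the same both times: the difluoromethyl member lies lower in electronic energy and in free energy.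

How often such an estimate holds was counted on some computed cases of the class; for further cases it may hold less often.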